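How high is the barrier for `C[C:7]([O:1][C@H:5](c1cccc([N+](=O)[O-])c1)[CH:3]=[CH2:2])=[CH2:6]>>C[C:7](=[O:1])[CH2:6][CH2:2]/[CH:3]=[CH:5]/c1cccc([N+](=O)[O-])c1`, and what does that number become when the level of theory is changed?

Start with the bonds, because everything else hangs on them. C6-C2 forms and O1-C5 breaks. Now read the labels along the reactant. C7 carries O1, a methyl group and a double bond to the methylene end C6. O1 links C7 to C5, and C5 bears the ring with the nitro group and also C3, which has a double bond to the methylene end C2. So a chain of six atoms runs from C6 through C7, O1, C5 and C3 to C2, and its two ends are the atoms that join. In the drawn product, C7-O1 rises to a double bond and C5-C3 rises to a double bond, while C6-C7 drops to a single bond and C3-C2 drops to a single bond.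

As drawn, from left to right, this step is a Claisen-type [3,3]-sigmatropic rearrangement of an allyl vinyl or allyl aryl ether, sulfide or amine.

The saddle point and the minima on both sides were optimised at B3LYP-D3(BJ)/def2-SVP. At that saddle point the reacting atoms form a ring of six atoms, in a boat shape. Two questions are open now. How high does the saddle point stand above the reactant, and what does each other level say about it?

Energies are given in electronic energy at B3LYP-D3(BJ)/def2-SVP in the gas phase and a barrier is counted from the reactant at its lowest located minimum, unless something else is named. On the optimised structures, the calculation gives a 25.9 kcal/mol barrier at B3LYP-D3(BJ)/def2-SVP in the gas phase, in electronic energy, above the reactant at its lowest located minimum. Between the two ends of the step lies a reaction energy of -23.8 kcal/mol at B3LYP-D3(BJ)/def2-SVP in the gas phase, in electronic energy, between the reactant and the product, each at its lowest located minimum.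

Every other level is a single point on those same structures, so take them one at a time. The opening single point yields a 26.1 kcal/mol barrier at B3LYP/6-31G(d)//B3LYP-D3(BJ)/def2-SVP in the gas phase, in electronic energy, above the reactant at its lowest located minimum. The step as a whole comes to a reaction energy of -27.1 kcal/mol at B3LYP/6-31G(d)//B3LYP-D3(BJ)/def2-SVP in the gas phase, in electronic energy, between the reactant and the product, each at its lowest located minimum. Set against the geometry's own level, going from B3LYP-D3(BJ)/def2-SVP to B3LYP/6-31G(d)//B3LYP-D3(BJ)/def2-SVP, in electronic energy in the gas phase, moves the barrier, counted from the reactant at its lowest located minimum, by 0.2 kcal/mol: the two values count as about the same.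

The next single point keeps that basis set and yields a 24.6 kcal/mol barrier at B3LYP-D3(BJ)/6-31G(d)//B3LYP-D3(BJ)/def2-SVP in the gas phase, in electronic energy, above the reactant at its lowest located minimum. For the whole step it has a reaction energy of -24.8 kcal/mol at B3LYP-D3(BJ)/6-31G(d)//B3LYP-D3(BJ)/def2-SVP in the gas phase, in electronic energy, between the reactant and the product, each at its lowest located minimum. Once again against the geometry's own level, going from B3LYP-D3(BJ)/def2-SVP to B3LYP-D3(BJ)/6-31G(d)//B3LYP-D3(BJ)/def2-SVP, in electronic energy in the gas phase, lowers the barrier, counted from the reactant at its lowest located minimum, by 1.3 kcal/mol.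

What happens with another functional? The next two levels share one functional and differ in basis set. One of them yields a 33.9 kcal/mol barrier at M06-2X/6-311+G(d,p)//B3LYP-D3(BJ)/def2-SVP in the gas phase, in electronic energy, above the reactant at its lowest located minimum, with a reaction energy of -21.9 kcal/mol at M06-2X/6-311+G(d,p)//B3LYP-D3(BJ)/def2-SVP in the gas phase, in electronic energy, between the reactant and the product, each at its lowest located minimum. Here going from B3LYP-D3(BJ)/def2-SVP to M06-2X/6-311+G(d,p)//B3LYP-D3(BJ)/def2-SVP, in electronic energy in the gas phase, raises the barrier, counted from the reactant at its lowest located minimum, by 8.0 kcal/mol. Its partner yields a 34.3 kcal/mol barrier at M06-2X/def2-TZVP//B3LYP-D3(BJ)/def2-SVP in the gas phase, in electronic energy, above the reactant at its lowest located minimum, with a reaction energy of -21.3 kcal/mol at M06-2X/def2-TZVP//B3LYP-D3(BJ)/def2-SVP in the gas phase, in electronic energy, between the reactant and the product, each at its lowest located minimum. For this pair, going from B3LYP-D3(BJ)/def2-SVP to M06-2X/def2-TZVP//B3LYP-D3(BJ)/def2-SVP, in electronic energy in the gas phase, raises the barrier, counted from the reactant at its lowest located minimum, by 8.4 kcal/mol.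

One level remains. It yields a 31.8 kcal/mol barrier at ωB97X-D/6-311+G(d,p)//B3LYP-D3(BJ)/def2-SVP in the gas phase, in electronic energy, above the reactant at its lowest located minimum, with a reaction energy of -25.1 kcal/mol at ωB97X-D/6-311+G(d,p)//B3LYP-D3(BJ)/def2-SVP in the gas phase, in electronic energy, between the reactant and the product, each at its lowest located minimum. To close the list, going from B3LYP-D3(BJ)/def2-SVP to ωB97X-D/6-311+G(d,p)//B3LYP-D3(BJ)/def2-SVP, in electronic energy in the gas phase, raises the barrier, counted from the reactant at its lowest located minimum, by 5.9 kcal/mol.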